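`CO[C:6]1=[CH:4][CH:10]=[CH:2][CH2:7][S:9](=O)(=O)[CH2:3]1`

Two oxygens sit on S9, and a methylene carbon stands on each side of it, C3 and C7. Next to C3 comes C6, which carries a methoxy group; next to C7 comes C2, which carries one hydrogen. Drawn out with labels, the step is `CO[C:6]1=[CH:4][CH:10]=[CH:2][CH2:7][S:9](=O)(=O)[CH2:3]1>>CO[C:6](/[CH:4]=[CH:10]\[CH:2]=[CH2:7])=[CH2:3].O=[S:9]=O`. The step drawn here, read from left to right, is a cheletropic loss of sulfur dioxide from a 2,7-dihydrothiepine 1,1-dioxide to a hexa-1,3,5-triene whose middle double bond is cis along the chain. The left side is one molecule, `CO[C:6]1=[CH:4][CH:10]=[CH:2][CH2:7][S:9](=O)(=O)[CH2:3]1`: a seven-membered ring built from S9 and six carbons, with C4-C6 and C2-C10 as its double bonds. The right side is two molecules, the open chain `[CH2:7]=[CH:2]/[CH:10]=[CH:4]\[C:6](=[CH2:3])OC` and sulfur dioxide `O=[S:9]=O`. The bonds that are gone are C7-S9 and C3-S9, the two links that held S9 in the ring, and S9 leaves with both its oxygens. The six carbons of the chain run C3, C6, C4, C10, C2, C7, with C3 and C7 as its two methylene ends and the methoxy group on C6. C6-C3, C10-C4 and C7-C2 each rise to a double bond, and C4-C6 and C2-C10 each drop to a single bond. No bond forms between two atoms that were apart in the reactant: the three new double bonds all lie between carbons already joined. The comparison is of electronic energies in the gas phase; by reaction energy is meant the difference between the separate, relaxed molecules of the two sides; one set of geometries, optimised at B3LYP-D3(BJ)/def2-SVP, serves both levels. This step's reaction energy reads 3.6 kcal/mol at B3LYP/def2-SVP and 12.8 kcal/mol at B3LYP-D3(BJ)/def2-SVP: the reaction energy shifts by +9.2 kcal/mol. Among the 137 steps counted for this class, the median shift is +8.9 kcal/mol and eight of ten fall between +8.4 kcal/mol and +9.9 kcal/mol; among those counted, this step lies inside that span. Given a further step of the class, add 8.9 kcal/mol to its reaction energy at B3LYP/def2-SVP to estimate the one at B3LYP-D3(BJ)/def2-SVP, usually to within 1.0 kcal/mol, as far as that span reaches from the median; what the margin covers is the shift's spread among the counted steps, not the error of either level. Worked on this step, 3.6 kcal/mol plus 8.9 kcal/mol makes 12.5 kcal/mol; at B3LYP-D3(BJ)/def2-SVP the calculation gives 12.8 kcal/mol, a gap of 0.3 kcal/mol, inside the margin.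

How often such an estimate holds was counted on some computed cases of the class; for further cases it may hold less often.

On the same geometries the more reliable ωB97M-V/def2-TZVP gives this step a reaction energy of +21.4 kcal/mol.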